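`C[Si](C)(C)O[C:5]1=[CH:2][C@@H:1](C)[S:9](=O)(=O)[CH2:8]1`

I start with what stays the same. Both reactions open one five-membered ring made of C1, C2, C5, C8 and S9. S9 carries two oxygens, C1 carries a methyl group, and C2 and C5 share the ring's double bond. Here is the trimethylsiloxy reaction as drawn: `C[Si](C)(C)O[C:5]1=[CH:2][C@@H:1](C)[S:9](=O)(=O)[CH2:8]1>>C[Si](C)(C)O[C:5](/[CH:2]=[CH:1]/C)=[CH2:8].O=[S:9]=O`. The reactant of the other reaction is `C[C@@H]1C=C(Oc2ccccc2)CS1(=O)=O`.

I read the bonds off the drawing. Two bonds break: C1-S9 and C8-S9. Sulfur dioxide leaves. C1-C2 rises to a double bond, C5-C8 rises to a double bond, and C2-C5 drops to a single bond. The open chain keeps its methyl group on C1.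

Now the one change. It is the group on C5. In one reaction that group is trimethylsiloxy, a silicon with three methyl groups joined through oxygen. In the other it is phenoxy, a benzene ring joined through oxygen. In both, oxygen is the atom bonded to C5, and the group stays on C5 in the product.

Where does that put it? C5 is in neither breaking bond. C5 is bonded directly to C8, and C8 is an atom that gives up its bond to S9. C1 sits two bonds away from C5, through C2.

I have my questions. Does the swap touch the barrier? What happens at C8-S9, the breaking bond next to the group? What happens at C1-S9, the breaking bond further off? Where does each reaction end?

I fix the terms for energies now: unless something else is named, barriers are counted from the reactant at its lowest located minimum and given in electronic energy, in the gas phase, at ωB97M-V/def2-TZVP//B3LYP-D3(BJ)/def2-SVP. The barrier comes next. Going from the trimethylsiloxy member to the phenoxy member raises the barrier in electronic energy above the reactant at its lowest located minimum at ωB97M-V/def2-TZVP//B3LYP-D3(BJ)/def2-SVP in the gas phase by 1.1 kcal/mol, from 29.4 kcal/mol to 30.5 kcal/mol.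

On to the transition states, one member at a time. I fix the terms for bonds too: bond orders are Wiberg bond orders in the IAO basis and charges are IAO charges, at B3LYP-D3(BJ)/def2-SVP. I take the trimethylsiloxy member and hold C8-S9 against C1-S9. C1-S9 is further along than C8-S9 at the transition state of the trimethylsiloxy member. I put the same pair of bonds to the phenoxy member. At the transition state of the phenoxy member, C1-S9 is further along than C8-S9. As for where the saddle point sits on the path, the transition state is central in both members.

How far has each bond come, member against member, and what charge sits on C1, C8 and S9? The two members are about the same in the share of its change in bond order that C1-S9 has made, the share of its change in bond order that C8-S9 has made, the charge on C1, the charge on C8 and the charge on S9, all at the transition state.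

Now the end of each path. The trimethylsiloxy member comes to a reaction energy for the trimethylsiloxy member of 16.6 kcal/mol in electronic energy between the separate, relaxed molecules of the two sides at ωB97M-V/def2-TZVP//B3LYP-D3(BJ)/def2-SVP in the gas phase. The phenoxy member comes to a reaction energy for the phenoxy member of 15.6 kcal/mol in electronic energy between the separate, relaxed molecules of the two sides at ωB97M-V/def2-TZVP//B3LYP-D3(BJ)/def2-SVP in the gas phase.

I take one more look at the two barriers: the barrier in electronic energy above the reactant at its lowest located minimum at B3LYP-D3(BJ)/def2-SVP in the gas phase for the phenoxy member, 17.1 kcal/mol, is higher than that for the trimethylsiloxy member, 15.1 kcal/mol.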